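On seeing the structures, the forecaster thought of a shift of the cyano group from nitrogen to carbon inside a small ring. The reactant `C=[C:6]=[N:3][N:5]([C:9]#N)[NH2:2]` carries the cyano carbon C9 on N5, which also bears the amino nitrogen N2 and is bonded to N3. The product `C=[C:6]([C:9]#N)/[N:3]=[N:5]/[NH2:2]` carries the same cyano carbon on C6. Between the two drawings N5-C9 breaks and C6-C9 forms. C6-N3 drops to a single bond, and N3-N5 rises to a double bond. The reacting atoms C6, N3, N5 and C9 make up a ring of four atoms at the transition state.

The forecaster reasoned that C6 would attract a migrating cyano group with cyanide-like character. It reasoned that the amino group's lone pair could push electron density toward N5 as the cyano group departs. The forecaster argued that such polarisation should reduce the cost of a four-centre shift. It expected the product to be strongly favoured, because the new carbon-carbon bond was thought to be sturdier than the bond given up and because the vinyl, azo and cyano units would be conjugated. From these two supports the forecaster concluded that the barrier should be moderate. On geometry, the forecaster pictured the cyano carbon bridging C6 and N5 with N3 as the hinge. It reasoned that the breaking bond should be stretched only moderately, and that the forming bond should still be fairly long. The forecaster judged that the bond orders would be roughly evenly exchanged, so that the transition state should be central.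

The geometry comes before the energies. At the saddle point the calculation gives 1.56 Å for N5-C9 and 1.89 Å for C6-C9 at the transition state. How much bonding these distances carry needs a definition: by bond order is meant the Wiberg bond order in the IAO basis, by charge the IAO charge, at B3LYP-D3(BJ)/def2-SVP on the data set's geometries. The calculation then gives a bond order of 0.79 for N5-C9 at the transition state and a bond order of 0.46 for C6-C9. The other two ring bonds show a bond order of 1.56 for C6-N3 and a bond order of 1.22 for N3-N5. The amino group's link to the ring shows a bond order of 1.12 for N2-N5. On how polar the ring is, the calculation gives C9 with a charge of 0.07 e, C6 with a charge of 0.08 e and N5 with a charge of 0.08 e. On the share of its change that each of the two bonds has made: N5-C9 has made 33% of its change in bond order, and C6-C9 has made 43% of its change in bond order. As a single figure, the two forming and breaking bonds have made 38% of their change in bond order on average.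

For the energies a convention is needed: energies are given in electronic energy at B3LYP-D3/TZVP in the gas phase, unless something else is named, and a barrier is counted from the reactant as the data set optimised it on its own. The energies are the RGD1 data set's own, at B3LYP-D3/TZVP; the set assigned the saddle point to this reaction with a trained classifier and reports no path followed from it at a DFT level; bond orders and charges are ours, at B3LYP-D3(BJ)/def2-SVP on the data set's geometries. The data set lists this step in the opposite direction: the side told here as the reactant is the one that it lists as the product, and the barrier told here is counted from the data set's own energies of the saddle point and of that side. For the climb to the four-membered saddle point the calculation gives a barrier in electronic energy at B3LYP-D3/TZVP in the gas phase (above the reactant as the data set optimised it on its own) that comes to 44.2 kcal/mol. For the balance between the two sides it gives a reaction energy of -34.7 kcal/mol in electronic energy at B3LYP-D3/TZVP in the gas phase (between the molecules of the two sides, each as the data set optimised it on its own). For the back reaction it gives a reverse barrier of 78.9 kcal/mol in electronic energy at B3LYP-D3/TZVP in the gas phase (above the product as the data set optimised it on its own).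

The verdicts can now be taken item by item. On the breaking bond: the blind forecast of 1.85 Å for N5-C9 at the transition state came out 0.29 Å too long. On the forming bond: the forecast of 2.05 Å for C6-C9 came out 0.16 Å too long. On the character of the saddle point: the blind forecast that the transition state would be central does not hold: the transition state is early. On the energy: the blind forecast of 28.0 kcal/mol for the barrier in electronic energy at B3LYP-D3/TZVP in the gas phase (above the reactant as the data set optimised it on its own) came out 16.2 kcal/mol too low.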